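This case is one step, and the forecaster knew only part of it. It could see the structures, the bonds that change, the level, the medium and what was asked; it could see no number from the calculation. The reaction as drawn is `c12c(c(n[c:9](n2)[Cl:4])NCc2ccccc2)nc(nc1NCc1ccccc1)Cl.C[S-:8]>>[Cl-:4].n1[c:9]([S:8]C)nc(NCc2ccccc2)c2c1c(NCc1ccccc1)nc(n2)Cl`. S8 of the methanethiolate carries the negative charge, and C9 of the substrate bears Cl4 between two ring nitrogens. Two benzylamino groups and a second chlorine stand on the fused rings. C9-S8 forms and Cl4-C9 breaks. In kind, the step is an attack by an anionic nucleophile at a halogen-bearing aromatic carbon.

The forecaster reasoned that C9 was strongly electrophilic, with the ring nitrogens and the second ring drawing density away. The two benzylamino groups were thought to soften that character only in part. The forecaster expected the anion to bind strongly to the substrate, and it reasoned that this binding would add to the barrier. It expected the electron-poor ring system to stabilise the transition state, which should offset part of that cost. The forecaster expected the overall exchange to release energy, since it judged chloride a much weaker base than the thiolate. The saddle point should therefore lie early to central. The forecaster expected C9-S8 to remain clearly longer than the bond in a normal aryl sulfide. It expected Cl4-C9 to stretch as C9 pyramidalized and the chloride began to depart.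

Both energies and geometries were taken from OrbMol v2, which is a neural network potential. The zero is the partners' complex, in gas-phase electronic energy. The computation gives a barrier of 10.4 kcal/mol. The blind guess of 10.0 kcal/mol for the barrier lay 0.4 kcal/mol too low. For the whole step there is a -28.0 kcal/mol reaction energy, from the first minimum to the last, where the products stay together as one complex. The start is one located arrangement of the partners, in one conformer, which need not be the lowest.

The geometries come next. Wiberg bond orders and charges stem from GFN2-xTB. The saddle structure shows a C9-S8 separation of 2.44 Å at the saddle point. The forecast of 2.15 Å for C9-S8 proved 0.29 Å too short. For comparison, the computed geometries also hold C9-S8 at 1.76 Å at the product end of the path. Beside these lengths stand C9-S8 with a bond order of 0.37 at the transition state and Cl4-C9 with a bond order of 0.91. For the bond that breaks, the computed geometries give Cl4-C9 measuring 1.75 Å in the path's first minimum and Cl4-C9 at 1.77 Å at the saddle point. The guess of 1.97 Å for Cl4-C9 ended up 0.20 Å too long. The potential imitates ωB97M-V in def2-TZVPD. The energy of the saddle point was lowered by three tenths of a kcal/mol, a shift fitted to DFT on similar steps.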